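The ring of atoms in which the bonds change is read off this reaction: `Br[C:9]#[N+:4][O-:3].C[C:8](c1cccc(C(F)(F)F)c1)=[CH2:7]>>C[C@:8]1(c2cccc(C(F)(F)F)c2)[C:9](Br)=[N:4][O:3][CH2:7]1`. It runs through C9, N4, O3, C7 and C8, and at the saddle point these reacting atoms form a ring of five atoms.

The step drawn here, read from left to right, is a 1,3-dipolar cycloaddition of a nitrile oxide to an alkene.

In the first reactant, C9 carries the bromine and is drawn triply bonded to N4, which bears the positive charge, while O3 on N4 bears the negative charge. In the second reactant, C8 carries a methyl group and a benzene ring with a trifluoromethyl group, and it is doubly bonded to the methylene end C7. Two new bonds form, C9-C8 and O3-C7. C8-C7 drops to a single bond, and C9-N4 is drawn triple on the left and double on the right.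

The saddle point and the minima on both sides were optimised at B3LYP-D3(BJ)/def2-SVP in the gas phase. Every other level discussed here is a single point on those geometries. How high is the barrier of this one saddle point, and how far does the number differ from level to level?

The level is B3LYP-D3(BJ)/def2-SVP in the gas phase, the energies are given in electronic energy and a barrier is counted from the separated molecules, unless something else is named. The optimised structures give a barrier of 5.9 kcal/mol at B3LYP-D3(BJ)/def2-SVP in the gas phase, in electronic energy, above the separated molecules. A first single point yields a barrier of 13.1 kcal/mol at B3LYP/6-31G(d)//B3LYP-D3(BJ)/def2-SVP in the gas phase, in electronic energy, above the separated molecules. The second single point keeps the basis set of the optimisation and takes another functional. It yields a barrier of 6.7 kcal/mol at PBE0-D3(BJ)/def2-SVP//B3LYP-D3(BJ)/def2-SVP in the gas phase, in electronic energy, above the separated molecules. The third keeps that functional and takes another basis set, and there the calculation arrives at a barrier of 8.7 kcal/mol at PBE0-D3(BJ)/def2-TZVP//B3LYP-D3(BJ)/def2-SVP in the gas phase, in electronic energy, above the separated molecules.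

Now the overall step, from the separate reactants to the product. The optimised minima give a reaction energy of -47.3 kcal/mol at B3LYP-D3(BJ)/def2-SVP in the gas phase, in electronic energy, between the separate, relaxed molecules of the two sides. The first single point assigns the step a reaction energy of -43.7 kcal/mol at B3LYP/6-31G(d)//B3LYP-D3(BJ)/def2-SVP in the gas phase, in electronic energy, between the separate, relaxed molecules of the two sides. For the second, the calculation has a reaction energy of -53.6 kcal/mol at PBE0-D3(BJ)/def2-SVP//B3LYP-D3(BJ)/def2-SVP in the gas phase, in electronic energy, between the separate, relaxed molecules of the two sides. The third brings a reaction energy of -51.2 kcal/mol at PBE0-D3(BJ)/def2-TZVP//B3LYP-D3(BJ)/def2-SVP in the gas phase, in electronic energy, between the separate, relaxed molecules of the two sides.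

What separates each single-point barrier from the barrier at the level of the optimisation? For the first single point, going from B3LYP-D3(BJ)/def2-SVP to B3LYP/6-31G(d)//B3LYP-D3(BJ)/def2-SVP, in electronic energy in the gas phase, raises the barrier, counted from the separated molecules, by 7.2 kcal/mol. For the second, going from B3LYP-D3(BJ)/def2-SVP to PBE0-D3(BJ)/def2-SVP//B3LYP-D3(BJ)/def2-SVP, in electronic energy in the gas phase, moves the barrier, counted from the separated molecules, by 0.8 kcal/mol: the two values count as about the same. For the third, going from B3LYP-D3(BJ)/def2-SVP to PBE0-D3(BJ)/def2-TZVP//B3LYP-D3(BJ)/def2-SVP, in electronic energy in the gas phase, raises the barrier, counted from the separated molecules, by 2.8 kcal/mol.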